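`[CH2:6]=[S+:5][O-:4].FC(F)(F)[C:3]#[CH:9]>>FC(F)(F)[C:3]1=[CH:9][O:4][S:5][CH2:6]1`

`C1CC1[C:6](C1CC1)=[S+:5][O-:4].FC(F)(F)[C:3]#[CH:9]>>FC(F)(F)[C:3]1=[CH:9][O:4][S:5][C:6]1(C1CC1)C1CC1`

As drawn, from left to right, either reaction is a 1,3-dipolar cycloaddition of a sulfine (a thiocarbonyl oxide) to an alkyne.

In the hydrogen member and the cyclopropyl member alike, the alkyne is one and the same molecule: a terminal alkyne whose C3 bears a trifluoromethyl group and whose C9 bears one hydrogen. The sulfine is built the same way around its reacting atoms in both: a carbon, C6, double-bonded to a sulfur, S5, which carries an oxygen, O4. As drawn, S5 has a formal plus charge and O4 a formal minus charge.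

Two bonds form. C6-C3 joins the carbon end of the sulfine to the alkyne carbon with the trifluoromethyl group, and O4-C9 joins the oxygen end to the alkyne carbon with the hydrogen. Nothing breaks outright. C6-S5 drops to a single bond, and C3-C9 goes from a triple to a double bond.

The one change between the members stands on C6. In the hydrogen member, C6 bears two hydrogens. In the cyclopropyl member, those two hydrogens are replaced by two cyclopropyl rings, each joined to C6 through one ring carbon. The varied group therefore stands directly on an atom that gains a new bond.

Each member gives a neutral five-membered ring, running C3, C9, O4, S5, C6 and back to C3. C6 is a methylene carbon in the product of the hydrogen member and a carbon with two cyclopropyl rings in the product of the cyclopropyl member.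

Either member's barrier starts from the separated molecules; every barrier below is an electronic energy in the gas phase; each structure is the one optimised at B3LYP-D3(BJ)/def2-SVP, whatever the level of its energy; a gap is called only where it is larger than 1.0 kcal/mol.

The barriers at M06-2X/def2-TZVP are 17.7 kcal/mol for the hydrogen member and 19.6 kcal/mol for the cyclopropyl member: the hydrogen member has the lower one, by 1.9 kcal/mol.

At ωB97M-V/def2-TZVP the calculation gives 17.8 kcal/mol for the hydrogen member and 18.7 kcal/mol for the cyclopropyl member; at 0.9 kcal/mol apart the two are too close to call.

The hydrogen member's barrier moves by +0.1 kcal/mol from M06-2X/def2-TZVP to ωB97M-V/def2-TZVP, the cyclopropyl member's by -0.9 kcal/mol; the gap, the cyclopropyl member's barrier less the hydrogen member's, goes from +1.9 kcal/mol to +0.9 kcal/mol: a move of 1.0 kcal/mol.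

For the 566 pairs counted in this class, which 461 reactions make up, a single barrier moves by a median of 0.6 kcal/mol, the gap of a pair by a median of 0.2 kcal/mol, signs left aside; eight of ten gaps keep within 0.5 kcal/mol; where the gap is called at M06-2X/def2-TZVP, in 259 pairs, the order holds at ωB97M-V/def2-TZVP in 251, turns in none and is too close to call in 8; the count holds this pair too.

For a further pair of this class, the gap at M06-2X/def2-TZVP stands for the gap at ωB97M-V/def2-TZVP, give or take 0.5 kcal/mol in eight cases of ten; a single barrier is another matter: its median move, 0.6 kcal/mol, is at least twice the gap's, 0.2 kcal/mol; these numbers are on the change of level alone, not on how true either level is.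

With 1.0 kcal/mol, the move of this pair's gap lies beyond the 0.5 kcal/mol that eight of ten keep; the hydrogen member has the lower barrier at M06-2X/def2-TZVP; at ωB97M-V/def2-TZVP the two are too close to call.

How often such an estimate holds was counted on some computed cases of the class; for further cases it may hold less often.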